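Seeing `C=CC[N+:7](=[CH2:8])[O-:6].CN(C)/[CH:9]=[CH:5]/C#N>>C=CC[N:7]1[CH2:8][C@H:9](N(C)C)[C@@H:5](C#N)[O:6]1` on our board, the forecaster thought of the way each molecule would be polarized. As drawn, from left to right, this step is a 1,3-dipolar cycloaddition of a nitrone to an alkene. Partner A is `C=CC[N+:7](=[CH2:8])[O-:6]`, which bears O6, N7 and C8, and partner B is `CN(C)/[CH:9]=[CH:5]/C#N`, which bears C5 and C9.

Let us read the drawing slowly before we go on. The dimethylamino group stands on C9, the cyano group stands on C5, and the allyl chain stands on N7. In the product C8 is bonded to C9 and O6 is bonded to C5, and a five-membered ring closes through N7. C8-N7 and C9-C5 each drop to a single bond.

Now we follow the forecaster's line of thought. The forecaster reasoned that the dimethylamino group would push electron density toward C5 and that the cyano group would pull on it. It reasoned that C9 would be left relatively positive and C5 relatively negative. The forecaster pictured partner A polarized the opposite way, with a nucleophilic oxygen and an electrophilic C8. Bringing O6 to C5 and C8 to C9 would then be the mismatched pairing, the forecaster concluded. A mismatch of that kind should lift the barrier above that of a simple unactivated case. The forecaster reasoned that the lost freedom of two molecules would add an entropic cost to a free energy in the gas phase. It reasoned that the opposed polarizations would keep either bond from running far ahead. It expected O6-C5 to be the shorter of the two forming bonds because oxygen would be the more nucleophilic end and because here it mistook C5 for the more electron-poor site, which in this alkene is C9. The transition state should then stand central between the reactants and the product.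

We turn to the calculation, and we fix our convention on the board: here the level is ωB97X-D/def2-TZVP//B3LYP-D3(BJ)/def2-SVP in the gas phase, energies are told in free energy (harmonic, 1 atm) and a barrier is measured from the separated molecules, save where something else is named. The climb from the two partners comes out as a barrier of 37.6 kcal/mol above the separated molecules, in free energy (harmonic, 1 atm) at ωB97X-D/def2-TZVP//B3LYP-D3(BJ)/def2-SVP in the gas phase. The blind forecast of 27.0 kcal/mol for the barrier in free energy (harmonic, 1 atm) above the separated molecules at ωB97X-D/def2-TZVP//B3LYP-D3(BJ)/def2-SVP in the gas phase turned out 10.6 kcal/mol too low. For the whole step we have a reaction energy that comes to 0.9 kcal/mol between the separate, relaxed molecules of the two sides, in free energy (harmonic, 1 atm) at ωB97X-D/def2-TZVP//B3LYP-D3(BJ)/def2-SVP in the gas phase. Between those two ends, the path runs in one stage.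

Next we look at the saddle point itself. The optimised structure has C8-C9 at 2.01 Å at the transition state, and we set beside it C8-C9 at 1.55 Å at the product end of the path. The blind forecast of 2.25 Å for C8-C9 at the transition state turned out 0.24 Å too long. The other new bond shows O6-C5 at 2.13 Å, and beside it we write O6-C5 at 1.43 Å at the product end of the path. The blind forecast of 2.05 Å for O6-C5 at the transition state turned out 0.08 Å too short, which counts as a hit. But the guess that O6-C5 would be the shorter of the two forming bonds does not hold: at the transition state it is the longer.

Which pair of frontier orbitals stands closer across the two partners? The gap from the HOMO of partner B to the LUMO of partner A at B3LYP-D3(BJ)/def2-SVP, 5.2 eV, is smaller than the gap from the HOMO of partner A to the LUMO of partner B at B3LYP-D3(BJ)/def2-SVP, 5.6 eV.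

Before we write down any charge, a word on our measure: the charges are IAO charges and the bond orders are of Wiberg's kind, in the IAO basis, at B3LYP-D3(BJ)/def2-SVP. Across the saddle point, partner A has given up 0.06 e of charge at the transition state, and partner B has taken up 0.06 e of charge at the transition state.

What do the bonds look like at that point? The new ones stand with C8-C9 with a bond order of 0.51 at the transition state and O6-C5 with a bond order of 0.34. Among the bonds already present we find C8-N7 with a bond order of 1.28, C9-C5 with a bond order of 1.32 and N7-O6 with a bond order of 1.25. C8-C9 has covered 53% of the way to its product bond order, and O6-C5 has covered 35% of the way to its product bond order. Over the pair, the two forming bonds have made 44% of their change in bond order on average, and the structure carries a synchronicity of 0.80 at the transition state. On where the saddle point stands along the path, the blind forecast that the transition state would be central holds: the transition state is central.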